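The forecaster could see the drawn reaction, the bonds that change, the level and the medium, and it could see no number of the calculation. The reaction as drawn is `C[CH:9]([C:1](=O)O)[C:2](C)(N)[CH3:7]>>C/[CH:9]=[C:2](/C)N.O=[C:1](O)[CH3:7]`. C2 carries an amino group, a methyl group and the methyl group C7, and it is bonded to C9. C9 carries a further methyl group, a hydrogen and the carboxyl carbon C1. The products are `C/[CH:9]=[C:2](/C)N`, with a double bond between C9 and C2, and `[CH3:7][C:1](=O)O`, in which C7 is bonded to C1. C7-C1 forms, C2-C7 and C9-C1 break, and C2-C9 rises to a double bond. The reacting atoms C2, C7, C1 and C9 form a ring of four atoms in the transition state.

From these structures the forecaster pictured a four-center fragmentation in which C7 shifts from C2 to C1. Such an alkyl shift should be thermally difficult. The forecaster argued that a methyl group would be a poor migrating group in a four-center array with no help from orbital symmetry. The forecaster reasoned that the lone pair of the amino group would help a little by feeding C2 while C7 departs. The carbonyl oxygen on C1 was thought to accept the electron flow. The forecaster judged that these aids could not rescue the step. For the geometry, the forecaster pictured the migrating methyl group roughly equidistant between C2 and C1. C9-C1 should be well stretched at that point, and C7-C1 should be long as well. The two partial bonds were thought to be loosely similar in length. The forecaster assumed an overall change close to thermoneutral. A balanced transition state should go with such a change, and the forecaster concluded that it would be central.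

The energy comes first in the calculation, and barriers are counted from the minimum at the reactant end of the path; unless something else is named they are given in electronic energy, in the gas phase, at ωB97M-V/def2-TZVP//B3LYP-D3(BJ)/def2-SVP. The calculation gives a barrier in electronic energy above the minimum at the reactant end of the path at ωB97M-V/def2-TZVP//B3LYP-D3(BJ)/def2-SVP in the gas phase that comes to 79.4 kcal/mol. The blind forecast of 64.0 kcal/mol for the barrier in electronic energy above the minimum at the reactant end of the path at ωB97M-V/def2-TZVP//B3LYP-D3(BJ)/def2-SVP in the gas phase lies 15.4 kcal/mol under the calculated value.

The distances are the next question, starting with the bond that joins the methyl group to the carboxyl carbon. The optimised geometries have C7-C1 at 1.50 Å at the product end of the path and C7-C1 at 1.94 Å at the transition state. The forecast of 2.15 Å for C7-C1 is 0.21 Å longer than the calculated value.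

The bond between C9 and the carboxyl carbon comes next. In the calculation it stands with C9-C1 at 1.52 Å at the reactant end of the path and C9-C1 at 1.56 Å at the transition state. The forecast of 2.05 Å for C9-C1 is 0.49 Å longer than the calculated value.

That leaves the bond from C2 to the methyl group. Its computed distances are C2-C7 at 1.54 Å at the reactant end of the path and C2-C7 at 2.42 Å at the transition state. There the migrating methyl group lies closer to C1 than to C2, rather than roughly equidistant as the forecaster pictured. C2-C7 at the transition state, 2.42 Å, is longer than C9-C1, 1.56 Å.

For a second measure of the same bonds, by bond order is meant the Wiberg bond order in the IAO basis, by charge the IAO charge, at B3LYP-D3(BJ)/def2-SVP. The calculation finds a C7-C1 bond order of 0.54 at the transition state and a C2-C7 bond order of 0.19. The other two bonds of the ring show a C9-C1 bond order of 0.86 and a C2-C9 bond order of 1.01. The migrating carbon appears as C7 with a charge of -0.40 e at the reactant end of the path and C7 with a charge of -0.57 e at the transition state. The carbon it departs from appears as C2 with a charge of 0.16 e at the reactant end of the path and C2 with a charge of 0.30 e at the transition state. The carboxyl carbon appears as C1 with a charge of 0.52 e at the reactant end of the path and C1 with a charge of 0.47 e at the transition state.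

What remains is the look of the whole event. Along the reaction coordinate, the path runs in one stage. C7-C1 stands at 55% of its change in bond order at the transition state, and C2-C7 stands at 81% of its change in bond order. C9-C1 stands at 10% of its change in bond order. On average the three forming and breaking bonds stand at 49% of their change in bond order. The blind forecast that the transition state would be central holds: this is a central transition state.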